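How high is the barrier to turning the amide link in this thiazole amide? `c1ccc(-c2nc(-c3ccccc3)[c:5]([NH:7][C:3](=[O:4])[c:6]3cccs3)[s:2]2)cc1` A five-membered thiazole ring carries a phenyl group on each of two carbons, and its remaining carbon, C5, sits beside the ring sulfur S2 and bears N7. N7 carries H7 and the carbonyl carbon C3, which holds O4 and joins C6 of a thiophene ring. The moving part is C3-N7. No bond forms or breaks: this is a turn about the carbon-nitrogen bond in an N-aryl amide. Turning about this bond carries the thiazole ring and H7 around the carbonyl, while every bond in the drawing stays in place. The side of O4 is held by C5 at the outset and by H7 at the finish. Both geometries and energies were taken from the neural network potential OrbMol v2.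

The forecaster read C3-N7 as an amide bond with partial double-bond character, held by the nitrogen lone pair feeding into the carbonyl. The start looked like the usual secondary amide, further stabilised by a contact between O4 and the ring sulfur S2 that kept the amide in the plane of the thiazole. Turning the bond was taken to cost that donation and that contact, which pointed to a barrier typical of a simple secondary amide. Two influences were then set against this: the thiophene ring donated into the carbonyl, which needed less from nitrogen, and the thiazole ring already shared the nitrogen lone pair and could still stabilise it at the saddle. The sulfur-oxygen contact pushed slightly the other way, and the phenyl neighbour on the thiazole was judged to add only some crowding. At the saddle the forecaster pictured C3-N7 losing its double-bond character, with nitrogen pyramidalising somewhat and the bond stretching almost to a true single bond.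

The scale is gas-phase electronic energy, from the first minimum. The path from start to end carries a barrier of 11.6 kcal/mol. The path started from one initial conformer. The end minus the start comes to 0.2 kcal/mol, and the two count as level. Each stage below takes its name from its place on the path: the outset, the top and the finish.

The geometry begins with the bond that turns. C3-N7 comes to 1.45 Å at the top, against 1.37 Å at the outset and 1.37 Å at the finish. C3-O4 measures 1.20 Å at the top, against 1.21 Å at the outset and 1.22 Å at the finish, and at the top C3-C6 reads 1.46 Å; it is 1.48 Å at the outset and 1.48 Å at the finish. The atoms attached to N7 come next. At the outset the total of the bond angles around N7 is 360°, at the top about 335°, at the finish 360°. At the top the torsion O4-C3-N7-H7 comes to 65°; it is about 175° at the outset and about 0° at the finish, and at the outset the torsion angle O4-C3-N7-C5 is about 0°, at the top -58°, at the finish about 175°. At the top both groups on N7 lean toward O4, one on each face of the carbonyl plane. The thiazole ring hangs from N7 by a bond of its own. At the outset the departure from flat about N7-C5 is about 85°, at the top about 75°, at the finish about 80°. The forecaster's guess that a sulfur-oxygen contact kept the starting amide in the plane of the thiazole did not hold for this conformer. Only one of the two ways over the top was computed. The numbers carry one further qualification. The potential aims to copy ωB97M-V with def2-TZVPD. The forecast can now be set against the calculation. The forecast of 16.5 kcal/mol for the barrier proved 4.9 kcal/mol too high. The guess for the axis at the saddle point, 1.43 Å, was 0.02 Å too short.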